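How far has the old bond let go by the time the new one takes hold? Here is the step as drawn: `c1ccc(O/[CH:5]=[CH:3]/[CH2:8][N:9]=[N+:1]=[N-:4])cc1>>c1ccc(O[C@@H:5]([N:4]=[N+:1]=[N-:9])[CH:3]=[CH2:8])cc1`.

The step drawn here, read from left to right, is a [3,3]-sigmatropic shift of an allylic azide (Winstein rearrangement).

Read the two sides against each other. On the left the azide hangs from the methylene carbon C8 through N9. C8 is joined to C3, and C3 is double-bonded to C5, which carries the phenoxy oxygen. On the right the azide is attached by its other end, N4, to that same oxygen-bearing carbon C5, and the double bond now lies between C3 and C8. So N4-C5 forms and N9-C8 breaks, while C3-C5 drops to a single bond and C8-C3 rises to a double bond. Both carbon-nitrogen bonds belong to the same azide. Does N4 reach C5 while N9 is still holding on to C8, and which bond has travelled the greater share of its way at the transition state?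

Start with distances. The saddle point has 2.22 Å for N4-C5 and 2.25 Å for N9-C8 at the transition state. For scale, the optimised end structures have N9-C8 at 1.49 Å at the reactant end of the path and N4-C5 at 1.49 Å at the product end of the path.

Distances tell only part of it, and bond orders give the rest: charges are IAO charges and bond orders are Wiberg bond orders in the IAO basis, at B3LYP-D3(BJ)/def2-SVP. N9-C8 has made 71% of its change in bond order at the transition state, while N4-C5 has made 30% of its change in bond order. Along the path N4-C5 lags behind N9-C8. The carbon backbone at the saddle point shows a bond order of 1.56 for C8-C3 at the transition state and a bond order of 1.35 for C3-C5.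

What about the two atoms that meet? N4 starts with a charge of -0.20 e on N4 at the reactant end of the path and carries a charge of -0.37 e on N4 at the transition state. C5 starts with a charge of 0.07 e on C5 at the reactant end of the path and carries a charge of 0.17 e on C5 at the transition state.

Where does that place the saddle point as a whole? On average the two forming and breaking bonds stand at 51% of their change in bond order, and this is a central transition state. Is there a stop on the way? Along the path the bonds change in one stage.

Now the cost. What follows is free energy (harmonic, 1 M) at ωB97M-V/def2-TZVP on geometries from B3LYP-D3(BJ)/def2-SVP in the gas phase wherever nothing else is named, with each barrier counted from the minimum at the reactant end of the path. The climb comes out as a barrier of 25.1 kcal/mol in free energy (harmonic, 1 M) above the minimum at the reactant end of the path at ωB97M-V/def2-TZVP//B3LYP-D3(BJ)/def2-SVP in the gas phase. And where does the step end? The calculation closes it with a 0.5 kcal/mol reaction energy in free energy (harmonic, 1 M) between the minima at the two ends of the path at ωB97M-V/def2-TZVP//B3LYP-D3(BJ)/def2-SVP in the gas phase.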